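Look at the drawing and ask which groups sit on the reacting atoms: `[N-:2]=[N+:8]=[O:6].COC(=O)OC[C:1]#[CH:3]>>COC(=O)OC[c:1]1[o:6][n:8][n:2][cH:3]1`. The step drawn here, read from left to right, is a 1,3-dipolar cycloaddition of nitrous oxide to an alkyne. What do you find on the alkyne? C1 carries a methylene group, and that methylene is bonded to an oxygen of a carbonate group that ends in a methoxy group. C3, the terminal carbon, carries one hydrogen. And the other molecule? It is a chain of three atoms with N8 in the middle, N2 at one end and O6 at the other, and no substituent anywhere; N8 bears a formal positive charge and N2 a formal negative charge. Which bonds are new on the product side? O6-C1 forms, and N2-C3 forms. And among the old bonds? The double bond O6-N8 drops to a single bond, and the triple bond C1-C3 drops to a double bond. What do you have on the right, then? One neutral molecule, a five-membered ring running C1, O6, N8, N2, C3, with no formal charges. The carbonate side chain stands on C1, beside the ring oxygen O6, and the hydrogen stands on C3, beside N2. The two levels differ in how the energy is computed, not in the structures: the geometries are those of B3LYP-D3(BJ)/def2-SVP; the comparison is of electronic energies in the gas phase; reaction energies are differences between the separate, relaxed molecules of the two sides. This step's reaction energy is -42.9 kcal/mol at B3LYP/def2-SVP and -47.0 kcal/mol at B3LYP-D3(BJ)/def2-SVP; that is a shift of -4.1 kcal/mol. For this class (119 counted steps), the median shift is -4.3 kcal/mol and eight of ten fall between -6.0 kcal/mol and -3.9 kcal/mol; this step is among those counted and lies inside that span. As to a further step of the class, take 4.3 kcal/mol off the value at B3LYP/def2-SVP, and the result estimates that step's reaction energy at B3LYP-D3(BJ)/def2-SVP, give or take 1.7 kcal/mol, as far as that span reaches from the median; such a margin covers the move from one level to the other and says nothing of the error left at the second. For this step the rule yields -42.9 kcal/mol less 4.3 kcal/mol, that is -47.2 kcal/mol, where B3LYP-D3(BJ)/def2-SVP gives -47.0 kcal/mol; the difference, 0.2 kcal/mol, is inside the margin; the rule aside, 4.1 kcal/mol separates the value at B3LYP/def2-SVP from the value at B3LYP-D3(BJ)/def2-SVP.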